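`O=C(C(F)(F)F)[C@H:6]1[CH:7]=[CH:5][CH2:3][S:1]1(=O)=O>>O=C(C(F)(F)F)/[CH:6]=[CH:7]/[CH:5]=[CH2:3].O=[S:1]=O`

`CC(C)(C)[C@@H:6]1[CH:7]=[CH:5][CH2:3][S:1]1(=O)=O>>CC(C)(C)/[CH:6]=[CH:7]/[CH:5]=[CH2:3].O=[S:1]=O`

Each of the two reactions drawn here, read from left to right, is a cheletropic loss of sulfur dioxide from a 3-sulfolene to a diene.

In the trifluoroacetyl member and the tert-butyl member alike, the starting molecule is a five-membered cyclic sulfone with one carbon-carbon double bond in its ring. The ring runs from the sulfur atom S1, which bears two oxygens, through the methylene carbon C3 to C5, across the double bond to C7, and on to C6, which is bonded back to S1. In each reaction C6-S1 and C3-S1 break, so S1 leaves the ring with its two oxygens as sulfur dioxide. C6-C7 rises to a double bond, C5-C3 rises to a double bond, and C7-C5 drops to a single bond. The four carbons remain joined as an open chain, a conjugated diene with a methylene end at C3. The one group that is changed stands on C6: a trifluoroacetyl group, attached through its carbonyl carbon, in the trifluoroacetyl member, and a tert-butyl group, attached through its quaternary carbon, in the tert-butyl member. This group therefore sits directly on a reacting atom, and it remains on C6 in the diene, the product formed beside sulfur dioxide.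

All barriers here are electronic energies in the gas phase; two barriers that lie 1.0 kcal/mol or less apart count as too close to call; both members' barriers are counted from the reactant at its lowest located minimum; the energies at both levels rest on the geometries optimised at B3LYP-D3(BJ)/def2-SVP. The trifluoroacetyl member comes to a barrier of 26.6 kcal/mol at M06-2X/def2-TZVP, the tert-butyl member to one of 28.9 kcal/mol; between the two lies a gap of 2.3 kcal/mol, the trifluoroacetyl member being the lower. For the trifluoroacetyl member the barrier at ωB97M-V/def2-TZVP is 29.1 kcal/mol, for the tert-butyl member it is 31.0 kcal/mol, a gap of 1.9 kcal/mol with the trifluoroacetyl member as the lower. The trifluoroacetyl member's barrier moves by +2.5 kcal/mol from M06-2X/def2-TZVP to ωB97M-V/def2-TZVP, the tert-butyl member's by +2.1 kcal/mol: the gap (the tert-butyl member's barrier less the trifluoroacetyl member's) goes from +2.3 kcal/mol to +1.9 kcal/mol and so moves by 0.4 kcal/mol. Over 438 counted pairs, made of 294 reactions of this class, the same change of level moves a barrier by 2.1 kcal/mol in the median and a pair's gap by 0.2 kcal/mol, sizes without sign; eight of ten gaps move by 0.4 kcal/mol or less; where the gap is called at M06-2X/def2-TZVP, in 280 pairs, the order holds at ωB97M-V/def2-TZVP in 267, turns in none and is too close to call in 13; this pair is among those counted. As for a further pair of this class, take the gap at M06-2X/def2-TZVP as the estimate of the gap at ωB97M-V/def2-TZVP, usually to within 0.4 kcal/mol; the barriers themselves move at least twice as far: 2.1 kcal/mol in the median against 0.2 kcal/mol; these numbers are on the change of level alone, not on how true either level is. This pair's gap moves by 0.4 kcal/mol, within the allowance of 0.4 kcal/mol; the trifluoroacetyl member has the lower barrier at M06-2X/def2-TZVP and at ωB97M-V/def2-TZVP alike: the order holds.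

How often such an estimate holds was counted on some computed cases of the class; for further cases it may hold less often.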